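`CO/[CH:1]=[CH:2]/[CH:9]=[CH2:3].O=C1C=CC(=O)[CH:6]=[C:8]1Br`

In both reactions the end carbon C1 of a diene chain carries the one group that varies: a methoxy group in `[CH2:3]=[CH:9]/[CH:2]=[CH:1]/OC` and a trifluoromethyl group in `[CH2:3]=[CH:9]/[CH:2]=[CH:1]/C(F)(F)F`. The chain runs from C1 through C2 and C9 to C3, a methylene end. Both dienes add to the same quinone, `O=C1C=CC(=O)[C:8](Br)=[CH:6]1`, in which C8 bears the bromine and C6 a hydrogen. Two bonds form, C3-C8 and C1-C6. The varied group stands on an atom that gains a bond. In both members the reacting atoms form a ring of six atoms at an exo transition state.

From the structures the forecaster reasoned that the quinone would be a strongly electron-poor partner. The barrier should then be set mainly by how readily the diene gives up electron density. The methoxy group was expected to push density along the chain through its oxygen lone pair. That push should bring the filled orbital of the diene closer in energy to the empty orbital of the quinone. The trifluoromethyl group was expected to pull density out of the diene by induction and to widen that energy gap. The forecaster concluded that the methoxy member would have the lower barrier, and it guessed a figure for the gap.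

The level is ωB97M-V/def2-TZVP//B3LYP-D3(BJ)/def2-SVP in the gas phase and the energies are given in electronic energy, unless something else is named; a barrier is counted from the separated molecules. The blind forecast that the methoxy member would have the lower barrier holds: the barrier in electronic energy above the separated molecules at ωB97M-V/def2-TZVP//B3LYP-D3(BJ)/def2-SVP in the gas phase for the trifluoromethyl member, 21.5 kcal/mol, is higher than that for the methoxy member, 16.4 kcal/mol. Taken from one member to the other, the barrier in electronic energy above the separated molecules at ωB97M-V/def2-TZVP//B3LYP-D3(BJ)/def2-SVP in the gas phase of the trifluoromethyl member lies 5.1 kcal/mol above that of the methoxy member. As for the size of that step, the blind forecast of 7.0 kcal/mol for the gap by which the methoxy member would lie below the other, both barriers taken in electronic energy above the separated molecules at ωB97M-V/def2-TZVP//B3LYP-D3(BJ)/def2-SVP in the gas phase, came out 1.9 kcal/mol too large, which counts as a hit.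

The transition states come next. Bond orders are Wiberg bond orders in the IAO basis and charges are IAO charges, at B3LYP-D3(BJ)/def2-SVP. The transition state is early in both members. The varied group stands on C1, and the bond to ask about next is C1-C6. In the optimised structures, C1-C6 at the transition state of the methoxy member, 2.41 Å, is longer than that bond at the transition state of the trifluoromethyl member, 2.24 Å. The other new bond is C3-C8, at the methylene end of the chain, and for this bond C3-C8 at the transition state of the trifluoromethyl member, 2.24 Å, is longer than that bond at the transition state of the methoxy member, 2.08 Å. Within the methoxy member, C1-C6 at the transition state of the methoxy member, 2.41 Å, is longer than C3-C8, 2.08 Å, and at the transition state of the methoxy member, C3-C8 is further along than C1-C6. Within the trifluoromethyl member, C3-C8 at the transition state of the trifluoromethyl member, 2.24 Å, and C1-C6, 2.24 Å, are about the same.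

The charges on the two atoms of the bond at the varied group can be set side by side as well. For the atom that carries the group, the charge on C1 at the transition state of the trifluoromethyl member, -0.16 e, is more negative than that at the transition state of the methoxy member, 0.13 e. Its partner in the new bond is C6, and here the charge on C6 at the transition state of the trifluoromethyl member, -0.18 e, is more positive than that at the transition state of the methoxy member, -0.23 e. At the product end of the step, the reaction energy in electronic energy between the separate, relaxed molecules of the two sides at ωB97M-V/def2-TZVP//B3LYP-D3(BJ)/def2-SVP in the gas phase for the methoxy member, -40.5 kcal/mol, is higher than that for the trifluoromethyl member, -44.5 kcal/mol.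

Which distance at the transition state goes along with the barrier in this pair?

In this pair the lower barrier in electronic energy above the separated molecules at ωB97M-V/def2-TZVP//B3LYP-D3(BJ)/def2-SVP in the gas phase goes with the shorter C3-C8 distance at the transition state.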